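In `Fc1cccc([C:4]2=[CH:5][CH:6]=[CH:9][C@H:7]2[SiH3:2])c1>>Fc1cccc([C:4]2=[CH:7][C@H:9]([SiH3:2])[CH:6]=[CH:5]2)c1`, the bond Si2-C7 has to break and the bond Si2-C9 has to form. As drawn, from left to right, this step is a [1,5]-sigmatropic shift of a silyl group around a cyclopentadiene ring. A sceptic reads the drawing with care before any energy enters. In the reactant C7 carries the silyl group and one hydrogen, and C9, its neighbour in the five-membered ring, carries one hydrogen; in the product the silyl group stands on C9. The fluorophenyl group stays on C4. The ring bonds have to change with it: C7-C4 rises to a double bond, C6-C5 rises to a double bond, C9-C6 drops to a single bond and C5-C4 drops to a single bond.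

The saddle point between these two structures and the minima on both sides were optimised at B3LYP-D3(BJ)/def2-SVP; each further level is a single point on those geometries. What has to be known, then? How high is the barrier at the geometry's own level? What do the other levels give for this saddle point? How far does each of them stand from the geometry's own number? And how do the two sides of the arrow compare in energy?

Energies are given in electronic energy at B3LYP-D3(BJ)/def2-SVP in the gas phase, unless something else is named, and a barrier is counted from the reactant at its lowest located minimum. The step has to pass a 14.6 kcal/mol barrier in electronic energy above the reactant at its lowest located minimum at B3LYP-D3(BJ)/def2-SVP in the gas phase. What does a second level say? The calculation reports a 12.0 kcal/mol barrier in electronic energy above the reactant at its lowest located minimum at PBE0-D3(BJ)/def2-SVP//B3LYP-D3(BJ)/def2-SVP in the gas phase. A third level is still to be heard, and it gives a 14.1 kcal/mol barrier in electronic energy above the reactant at its lowest located minimum at ωB97X-D/def2-SVP//B3LYP-D3(BJ)/def2-SVP in the gas phase.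

Now the two ends of the step, with the saddle point left aside. The geometry's own level has a reaction energy of 1.7 kcal/mol in electronic energy between the separate, relaxed molecules of the two sides at B3LYP-D3(BJ)/def2-SVP in the gas phase. The second level has a reaction energy of 1.6 kcal/mol in electronic energy between the separate, relaxed molecules of the two sides at PBE0-D3(BJ)/def2-SVP//B3LYP-D3(BJ)/def2-SVP in the gas phase. The third has a reaction energy of 1.2 kcal/mol in electronic energy between the separate, relaxed molecules of the two sides at ωB97X-D/def2-SVP//B3LYP-D3(BJ)/def2-SVP in the gas phase.

Numbers side by side still leave one question open: how far from the geometry's own level does each barrier stand, taking the levels in the same order? Going from B3LYP-D3(BJ)/def2-SVP to PBE0-D3(BJ)/def2-SVP//B3LYP-D3(BJ)/def2-SVP, in electronic energy in the gas phase, lowers the barrier, counted from the reactant at its lowest located minimum, by 2.6 kcal/mol. For the third level, going from B3LYP-D3(BJ)/def2-SVP to ωB97X-D/def2-SVP//B3LYP-D3(BJ)/def2-SVP, in electronic energy in the gas phase, moves the barrier, counted from the reactant at its lowest located minimum, by 0.6 kcal/mol, which counts as about the same.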